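`CO[B:2](OC)[CH2:1][CH:7]=[CH2:4].C[CH:5]=[O:3]`

The bonds to be made and broken, C4-C5, B2-O3 and C1-B2, are read off the reaction as drawn: `CO[B:2](OC)[CH2:1][CH:7]=[CH2:4].C[CH:5]=[O:3]>>CO[B:2](OC)[O:3][C@H:5](C)[CH2:4][CH:7]=[CH2:1]`. As drawn, from left to right, this step is an allylboration of an aldehyde. One reactant is dimethyl allylboronate, `[CH2:4]=[CH:7][CH2:1][B:2](OC)OC`: B2 carries two methoxy groups and the methylene carbon C1, and C1 is joined to C7, which stands in a double bond to the terminal methylene carbon C4. The other reactant is acetaldehyde, `C[CH:5]=[O:3]`, whose carbonyl carbon C5 bears a methyl group and a hydrogen and is double-bonded to O3. The terminal carbon C4 forms the new bond C4-C5, and the carbonyl oxygen O3 forms the new bond B2-O3 to boron. C1-B2 breaks. C4-C7 drops to a single bond, C7-C1 rises to a double bond, and O3-C5 drops to a single bond. The product, `[CH2:1]=[CH:7][CH2:4][C@@H:5](C)[O:3][B:2](OC)OC`, is a borate ester in which B2 is bound to three oxygen atoms. Its carbon C5 bears O3, C4, the methyl group and a hydrogen, and is a stereocentre with the configuration drawn. The level is B3LYP-D3(BJ)/def2-SVP throughout, and the kind of energy is electronic; the structures are the gas-phase ones throughout, and a solvent model is laid on them in single-point calculations; each barrier stands above the separated molecules. The path computed for this step runs through the boat saddle point. This step's barrier is 6.1 kcal/mol in the gas phase and 6.5 kcal/mol in a conductor-like polarizable continuum model of toluene: the change of medium shifts the barrier by +0.4 kcal/mol. Taking the 56 counted steps of the class together, a median shift of +0.7 kcal/mol is found, and a span of +0.4 kcal/mol to +1.3 kcal/mol for eight of ten; this step is one of the counted; it lies at the lower edge of that span. Turning to a further step of this class, to get the barrier in the conductor-like model of toluene, add 0.7 kcal/mol to the one in the gas phase, plus or minus 0.6 kcal/mol (so far does the span reach from its median); no error of a continuum model is in that margin, only the spread of the shift; at 0.6 kcal/mol the margin is over half of the median's 0.7 kcal/mol: the rule says which way the barrier shifts rather than how far. This step's barrier by the rule is 6.1 kcal/mol plus 0.7 kcal/mol, which is 6.8 kcal/mol; in the conductor-like model of toluene the calculation finds 6.5 kcal/mol; the gap, 0.3 kcal/mol, lies inside the margin; without the 0.7 kcal/mol of the rule the gap is 0.4 kcal/mol.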